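In `c1(O)ccc([CH:6]([c:8]2ccc(cc2)O)C2CCCC2)cc1.O=C1[N:5](C(=O)c2c1cccc2)[O:7]>>c1c[c:8]([C:6](c2ccc(cc2)O)C2CCCC2)ccc1O.C1(=O)[N:5](C(=O)c2c1cccc2)[OH:7]`, H6-O7 has to form and C6-H6 has to break. This is a hydrogen atom transfer to the phthalimide N-oxyl radical. On the left, C6 is bonded to H6, to a carbon of a cyclopentyl ring and to two benzene rings, and C8 is the ring carbon of one of these two. Each of the two benzene rings bears a hydroxyl group para to the carbon joined to C6, and these hydroxyl groups are drawn unchanged on both sides of the arrow. The phthalimide oxyl is a five-membered imide ring fused to a benzene ring. In it, N5 is bonded to O7 and to two carbonyl carbons, and O7 has no other neighbour. In the drawn products, O7 carries the former H6, and C6 has three carbon neighbours and no hydrogen.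

Several questions are open. How far has H6 moved from C6 toward O7 at the transition state? Does C6-C8, drawn as a single bond on both sides, respond to the loss of H6? Does N5-O7, also drawn as a single bond on both sides, respond to the gain of H6? How high does the barrier lie, and where do the products lie?

The optimised reactant has C6-H6 at 1.10 Å at the reactant end of the path. The transition state shows 1.28 Å for H6-O7 and 1.29 Å for C6-H6. The product has H6-O7 at 0.98 Å at the product end of the path. On the side of the substrate, the computed structures have a C6-C8 distance of 1.52 Å at the reactant end of the path, a C6-C8 distance of 1.49 Å at the saddle point and a C6-C8 distance of 1.43 Å at the product end of the path. On the side of the phthalimide oxyl, they have an N5-O7 separation of 1.25 Å at the start of the path, an N5-O7 distance of 1.32 Å in the transition structure and an N5-O7 distance of 1.36 Å at the path's end.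

The energies come next. In what comes now, energies are gas-phase electronic energy, measured from the two partners' complex. Energies and coordinates stem from a neural network potential named OrbMol v2. The potential was trained to match ωB97M-V with def2-TZVPD. Each electronic energy holds a correction from a small network taught on similar steps at the potential's target DFT level. For this step the computation gives a 19.6 kcal/mol barrier. The products come out with a reaction energy of 4.6 kcal/mol between the minima at either end, where the products remain together as one complex. Only one starting conformer and arrangement of the partners was followed. Electronic energies include no zero-point energy, and a hydrogen moves in this step.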